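`C[N:2]1[C:7](=[O:1])[C:9](=O)[C:4](Cl)=[C:3]1c1c(F)c(F)c(F)c(F)c1F`

Nothing here is taken on trust, so start with the drawing. The reactant has one heterocyclic ring, of five atoms. N2 bears a methyl group, C3 a pentafluorophenyl group and C4 a chlorine atom. C7 bears the oxygen O1 and C9 bears an oxygen of its own, both as carbonyl groups. The step as drawn is `C[N:2]1[C:7](=[O:1])[C:9](=O)[C:4](Cl)=[C:3]1c1c(F)c(F)c(F)c(F)c1F>>C/[N:2]=[C:3](\c1c(F)c(F)c(F)c(F)c1F)[C:4](Cl)=[C:9]=O.[C-:7]#[O+:1]`. The step drawn here, read from left to right, is a loss of carbon monoxide from a pyrrole-2,3-dione to an imidoylketene.

Two bonds break, N2-C7 and C7-C9, and both end at C7, so C7 leaves with O1. In the drawn open chain, N2-C3 rises to a double bond, C9-C4 rises to a double bond, and C4-C3 drops to a single bond; in the carbon monoxide, C7-O1 rises to a triple bond.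

From the structures alone, a forecaster made its case. The forecaster reasoned that C7-C9 would be the weakest link in the ring as a bond between two carbonyl carbons. Lone-pair donation from N2 should strengthen the amide bond N2-C7, so that bond should hold on longer. The forecaster pictured a path in two stages, with C7-C9 breaking first and N2-C7 going in a second phase behind a single saddle point. Losing carbon monoxide from a rigid ring should cost a lot of energy, so the transition state should lie late. The forecaster assumed that the weak C7-C9 bond and the groups on C3 and C4 would ease the barrier by a limited amount.

Now to test all of that. Energies are given in electronic energy at B3LYP-D3(BJ)/def2-SVP in the gas phase, unless something else is named, and a barrier is counted from the minimum at the reactant end of the path. The bond orders are of Wiberg's kind, in the IAO basis and the charges are IAO charges.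

How do N2-C7 and C7-C9 stand on the climb? 26% into the stretch of the path in which the bonds change, the electronic energy at B3LYP-D3(BJ)/def2-SVP in the gas phase stands at 34.8 kcal/mol above the minimum at the reactant end of the path; N2-C7 is 1.74 Å long (bond order 0.69), C7-C9 is 1.89 Å long (0.63).

In how many stages do N2-C7 and C7-C9 give way? The blind forecast that the path would run in two stages does not hold: the path runs in one stage.

Of N2-C7 and C7-C9, which goes sooner? The forecast that C7-C9 would change before N2-C7 along the path stays open: the calculation does not settle it.

And the transition state for the loss of C7, where is it? The transition state comes at 57% of the stretch of the path in which the bonds change.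

How far have N2-C7 and C7-C9 gone there? The blind forecast that the transition state would be late holds: the two breaking bonds have made 75% of their change in bond order at the transition state, on average: by that measure (under 40% early, over 60% late) it is late; where it lies on the way, in per cent of the stretch, is another measure.

How high is the climb over that saddle point? The calculation gives a barrier of 45.6 kcal/mol in electronic energy above the minimum at the reactant end of the path at ωB97M-V/def2-TZVP//B3LYP-D3(BJ)/def2-SVP in the gas phase. Beside it stands a barrier of 48.2 kcal/mol in electronic energy above the minimum at the reactant end of the path at B3LYP-D3(BJ)/def2-SVP in the gas phase. The blind forecast of 38.0 kcal/mol for the barrier in electronic energy above the minimum at the reactant end of the path at B3LYP-D3(BJ)/def2-SVP in the gas phase lies 10.2 kcal/mol under the calculated value.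

What remains of N2-C7 and C7-C9 further on? 98% into the stretch of the path in which the bonds change, the electronic energy at B3LYP-D3(BJ)/def2-SVP in the gas phase stands at 44.3 kcal/mol above the minimum at the reactant end of the path; N2-C7 is 2.55 Å long (bond order 0.09), C7-C9 is 2.79 Å long (0.03).

At 98% of that stretch the path is not yet at its end: the energy there lies 4.4 kcal/mol above the minimum at the product end of the path. The step comes with a 39.9 kcal/mol reaction energy in electronic energy between the minima at the two ends of the path at B3LYP-D3(BJ)/def2-SVP in the gas phase. On the same geometries the more reliable ωB97M-V/def2-TZVP gives this step a reaction energy of +30.9 kcal/mol.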